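Look at the two alkenes before anything else. Take `C/[CH:8]=[CH:6]\C=O`: C8 carries a methyl group and C6 carries a formyl group. Now take `C/[CH:8]=[CH:6]\[N+](=O)[O-]`: the methyl group stays on C8, and C6 carries a nitro group in place of the formyl group. The partner in both cases is the azide `N#Cc1cccc([N:1]=[N+:2]=[N-:4])c1`, with an aryl ring on N1 and a cyano group on that ring. You can see the formyl reaction drawn out here: `N#Cc1cccc([N:1]=[N+:2]=[N-:4])c1.C/[CH:8]=[CH:6]\C=O>>C[C@@H:8]1[N:1](c2cccc(C#N)c2)[N:2]=[N:4][C@@H:6]1C=O`. The nitro reaction reads the same way: `N#Cc1cccc([N:1]=[N+:2]=[N-:4])c1.C/[CH:8]=[CH:6]\[N+](=O)[O-]>>C[C@H:8]1[N:1](c2cccc(C#N)c2)[N:2]=[N:4][C@H:6]1[N+](=O)[O-]`. In each, N1-C8 and N4-C6 form, C8-C6 and N1-N2 drop to single bonds, and a ring of five atoms closes.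

Where does the change sit, then? Directly on C6, an atom that gains a bond in this step. That leaves you with three questions. What does the new group do to the barrier? Does N4-C6, the bond at the changed atom, keep its relation to N1-C8? And where does the step end?

Begin with the energies. The level is ωB97M-V/def2-TZVP//B3LYP-D3(BJ)/def2-SVP in the gas phase, the energies are given in electronic energy and a barrier is counted from the separated molecules, unless something else is named. How high is the barrier in each member? From the formyl member to the nitro member the barrier in electronic energy above the separated molecules at ωB97M-V/def2-TZVP//B3LYP-D3(BJ)/def2-SVP in the gas phase goes up by 1.3 kcal/mol, from 16.5 kcal/mol to 17.8 kcal/mol.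

Now turn to the transition states, and judge them for yourself. The bond orders are of Wiberg's kind, in the IAO basis, at B3LYP-D3(BJ)/def2-SVP. The changed group stands on C6, and the bond to ask about is N4-C6. Which has come further in the formyl member, that bond or N1-C8? At the transition state of the formyl member, N1-C8 and N4-C6 are about equally far along. And with the nitro group on C6? N1-C8 and N4-C6 are about equally far along at the transition state of the nitro member. Where on the path do these saddle points lie? The transition state is early in both members. Do the two members part ways in how far their bonds have come? The two members are about the same in the mean share of their change in bond order that the two forming bonds have made, the share of its change in bond order that N1-C8 has made, the share of its change in bond order that N4-C6 has made and the synchronicity, all at the transition state.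

Where does the step end? The reaction energy in electronic energy between the separate, relaxed molecules of the two sides at ωB97M-V/def2-TZVP//B3LYP-D3(BJ)/def2-SVP in the gas phase for the formyl member, -28.3 kcal/mol, and that for the nitro member, -28.6 kcal/mol, are about the same.

Take one more look at the two barriers, and weigh it yourself against the pair you saw above. The barrier in electronic energy above the separated molecules at B3LYP-D3(BJ)/def2-SVP in the gas phase for the formyl member, 11.1 kcal/mol, is lower than that for the nitro member, 12.5 kcal/mol.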